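Start with the ring of five reacting atoms at the saddle point of this reaction: `C/[CH:9]=[NH+:7]/[CH-:3]N.C[CH2:1]O>>C[CH2:9][NH:7][CH:3](N)[CH:1](C)O`. What changes in this step is this: a carbon-carbon bond forms, a carbon-hydrogen bond forms, a carbon-hydrogen bond breaks and a carbon-nitrogen double bond becomes a single bond; the class of this step holds steps that start from two molecules, taken from a public data set and computed anew, that share one pattern of such changes with it. For the class it counts which bonds change and which of them share an atom, nothing else in the molecules; no member has more than 10 non-hydrogen atoms.

C1, H1, C9, N7 and C3 make up the ring at the saddle point. What are the two molecules? Take the left-hand one and read it along its chain. C9 carries a methyl group and one hydrogen, and it is doubly bonded to N7. N7 carries a hydrogen and a formal positive charge, and it is singly bonded to C3. C3 carries a formal negative charge, one hydrogen and an amino group. You can see that the two charges cancel, so this molecule is neutral overall. The other molecule is ethanol. Its C1 is the carbon with the hydroxyl group, and C1 also carries the methyl group, H1 and one further hydrogen.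

What has to change at these atoms? C1-H1 breaks, and H1 ends up on C9, where C9-H1 forms. C3-C1 forms and joins the two molecules through carbon. C9-N7 drops to a single bond. And what is new in the product? C1 now bears C3 in place of H1, C9 is a methylene carbon, and N7 is a neutral amine nitrogen, with both formal charges gone.

The two barriers are taken from the separated molecules; one level serves throughout, B3LYP-D3(BJ)/def2-SVP, for geometries and harmonic frequencies too; free energies are for ideal gases at 1 atm each, 298.15 K; in this class two molecules meet at the saddle point. Three terms lead from the electronic barrier to the free energy of activation: zero-point energy, thermal enthalpy, and minus the temperature times the entropy, each as a change. This step's barrier is 19.0 kcal/mol in electronic energy and 30.8 kcal/mol in free energy: a correction of +11.8 kcal/mol. The entropy term alone comes to +13.7 kcal/mol: at the saddle point two molecules move as one unit, and free motion has turned into vibration. 64 of this class's steps give a median correction of +9.7 kcal/mol; their middle four fifths span +8.0 kcal/mol to +11.4 kcal/mol; the step told here lies over that range. A margin of 1.7 kcal/mol around the electronic barrier plus 9.7 kcal/mol took in at least four in five of these steps: keep it for a further step. Here: 28.7 kcal/mol by the sum, 30.8 kcal/mol by the calculation: 2.1 kcal/mol apart, outside the margin.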